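Look first at what sits on the reacting atoms. In `C[N-:2][N+:9]#[C:4]C(F)(F)F` the carbon end C4 carries a trifluoromethyl group and the nitrogen end N2, drawn with a negative formal charge, carries a methyl group; N9 lies between them. In `N#C[C:5](C#N)=[CH2:3]` C5 bears two cyano groups and C3 is a plain methylene end. The product is `C[N:2]1[N:9]=[C:4](C(F)(F)F)[CH2:3][C:5]1(C#N)C#N`, a five-membered ring. Which bonds must be made? C4-C3 forms and N2-C5 forms.

How high would you put the climb from the structures alone? The forecaster reasoned that C4 is the nucleophilic end of the dipole and that it should seek C3. It reasoned that negative charge arriving on C5 would be spread into both cyano groups. The trifluoromethyl group was expected to blunt the dipole somewhat, but the forecaster thought the cyano groups would keep the orbital gap small. A low barrier was therefore expected. For the reaction energy, the forecaster argued that pi bonds would be traded for two strong sigma bonds, and it reasoned that the dipole starts out poorly stabilised, so a large release of energy was expected.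

Now you need a convention: energies are given in electronic energy at ωB97M-V/def2-TZVP//B3LYP-D3(BJ)/def2-SVP in the gas phase, unless something else is named, and a barrier is counted from the separated molecules. With that fixed, the saddle point has a barrier of -1.4 kcal/mol in electronic energy above the separated molecules at ωB97M-V/def2-TZVP//B3LYP-D3(BJ)/def2-SVP in the gas phase. On the height of the climb, the blind forecast of 7.0 kcal/mol for the barrier in electronic energy above the separated molecules at ωB97M-V/def2-TZVP//B3LYP-D3(BJ)/def2-SVP in the gas phase lies 8.4 kcal/mol over the calculated value. The ring closure comes with a reaction energy in electronic energy between the separate, relaxed molecules of the two sides at ωB97M-V/def2-TZVP//B3LYP-D3(BJ)/def2-SVP in the gas phase that comes to -66.9 kcal/mol. The blind forecast of -52.0 kcal/mol for the reaction energy in electronic energy between the separate, relaxed molecules of the two sides at ωB97M-V/def2-TZVP//B3LYP-D3(BJ)/def2-SVP in the gas phase lies 14.9 kcal/mol over the calculated value.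

What happens as you change the kind of energy? Zero-point energy leads to a barrier of -0.4 kcal/mol in electronic energy with zero-point energy above the separated molecules at ωB97M-V/def2-TZVP//B3LYP-D3(BJ)/def2-SVP in the gas phase, and the next kind to a barrier of -0.8 kcal/mol in enthalpy above the separated molecules at ωB97M-V/def2-TZVP//B3LYP-D3(BJ)/def2-SVP in the gas phase. The same saddle point then shows a barrier of 11.9 kcal/mol in free energy (harmonic, 1 atm) above the separated molecules at ωB97M-V/def2-TZVP//B3LYP-D3(BJ)/def2-SVP in the gas phase. The treatment after Grimme places each vibration's entropy between that of a harmonic oscillator and that of a free rotor, closer to the rotor the softer the vibration, while zero-point energy and enthalpy stay harmonic. Treated that way, you obtain a barrier of 12.7 kcal/mol in free energy (low modes after Grimme, 1 atm) above the separated molecules at ωB97M-V/def2-TZVP//B3LYP-D3(BJ)/def2-SVP in the gas phase. Changing the standard state as well yields a barrier of 10.8 kcal/mol in free energy (low modes after Grimme, 1 M) above the separated molecules at ωB97M-V/def2-TZVP//B3LYP-D3(BJ)/def2-SVP in the gas phase.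

And from where do you count? Starting at the other zero, the calculation finds a barrier of 4.4 kcal/mol in electronic energy above the complex of the two partners at ωB97M-V/def2-TZVP//B3LYP-D3(BJ)/def2-SVP in the gas phase.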